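Which bonds change in `CC(C)/[CH:1]=[S+:6]/[O-:9].C/[CH:5]=[CH:3]\c1ccoc1>>CC(C)[C@@H:1]1[S:6][O:9][C@H:5](C)[C@@H:3]1c1ccoc1`, and what barrier does this step have?

Two bonds have to be made: C1-C3 forms and O9-C5 forms. Two others have to be cut back: C1-S6 drops to a single bond and C3-C5 drops to a single bond. The step drawn here, read from left to right, is a 1,3-dipolar cycloaddition of a sulfine (a thiocarbonyl oxide) to an alkene.

Let us take the molecules one at a time. The sulfine `CC(C)/[CH:1]=[S+:6]/[O-:9]` holds a chain of three atoms: C1, S6 and O9. C1 is joined to S6 by a double bond and bears one hydrogen and an isopropyl group. S6 carries the formal positive charge, and O9, at the end of the chain, carries the formal negative charge. S6-O9 is drawn as a single bond in the sulfine and again in the product.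

The alkene `C/[CH:5]=[CH:3]\c1ccoc1` has its double bond between C3 and C5. C5 bears a methyl group and one hydrogen. C3 bears one hydrogen and a furan ring, attached through the carbon that is one atom removed from the ring oxygen. The methyl group and the furan ring stand on the same side of the double bond.

The two ends of the chain meet the two ends of the alkene: C1 meets C3, and O9 meets C5. At the saddle point the reacting atoms form a ring of five atoms, and the transition state is endo.

New in the product `CC(C)[C@@H:1]1[S:6][O:9][C@H:5](C)[C@@H:3]1c1ccoc1` is a saturated five-membered ring in which S6 and O9 are neighbours. C1 now bears the isopropyl group, C3 the furan ring and C5 the methyl group, each with one hydrogen, and all three carbons are drawn as stereocentres. S6 and O9 carry no formal charge.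

Barriers from the separated molecules, in electronic energy, in the gas phase, on geometries optimised at B3LYP-D3(BJ)/def2-SVP. This step's barrier is 19.6 kcal/mol at B3LYP/def2-SVP and 6.7 kcal/mol at B3LYP-D3(BJ)/def2-SVP: it moves by -12.9 kcal/mol. Of its class 423 steps are computed alike: for them that move has a median of -10.3 kcal/mol, and eight of ten lie between -12.4 kcal/mol and -8.1 kcal/mol: this step lies under the lower end of that span. For a next step of this class computed alike: add the class's median to the barrier at B3LYP/def2-SVP and allow for 2.2 kcal/mol: so near the sum came to the barrier at B3LYP-D3(BJ)/def2-SVP in eight of ten or more of these steps. On this step itself 19.6 kcal/mol with the median added gives 9.3 kcal/mol, 2.6 kcal/mol from the 6.7 kcal/mol at B3LYP-D3(BJ)/def2-SVP: outside that allowance. A basis as small as def2-SVP describes oxidised sulfur poorly. With the geometries unchanged, a better level, ωB97M-V/def2-TZVP, gives this step a barrier of 17.9 kcal/mol.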